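`C=[CH:3][N:1](C)C.N/[N:9]=[CH:2]/N`

Note to self on this one step, so I can rebuild it from the structures later.

Bonds on the list: C3-C2 forms, N1-N9 forms, N1-C3 breaks, and C2-N9 drops to a single bond. The reaction as drawn is `C=[CH:3][N:1](C)C.N/[N:9]=[CH:2]/N>>C=[CH:3][CH:2](N)[N:9](N)[N:1](C)C`.

Reading the left side: in the molecule with the two methyl groups, C3 is bonded to N1, and N1 carries both methyl groups. C3 also has a double bond to a methylene end. In the other molecule, C2 and N9 share a double bond, and each of these two atoms carries an amino group.

Reading the right side: the heavy atoms now run in one chain, from the methylene end through C3, C2 and N9 to N1. C2 keeps its amino group, N9 keeps its amino group, and N1 keeps both methyl groups. C3 keeps its double bond to the methylene end. So C2 and N9 have been put between C3 and N1, and the dimethylamino group has moved from a carbon to a nitrogen. Every atom of the two molecules ends up in the one product molecule. The reacting atoms are C3, C2, N9 and N1, and at the transition state they form a ring of four atoms.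

What is open? Where does the transition state lie in the stretch of the path in which the bonds change? Do the bonds change together or one after the other? How high is the barrier? And what is the reaction energy of the step?

Conventions, for later me, go down here. Energies are given in electronic energy at B3LYP-D3(BJ)/def2-SVP in the gas phase, unless something else is named, and a barrier is counted from the complex of the two partners. The charges are IAO charges and the bond orders are of Wiberg's kind, in the IAO basis.

Now the path, read from the reactant end toward the product end. Where is the transition state? The transition state comes at 54% of the stretch of the path in which the bonds change, and judged by how far the bond changes have come, the transition state is central.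

At that saddle point, the things to read are the two new bonds and the bond that is going, each with its length and its bond order. At 54% of the stretch of the path in which the bonds change the electronic energy at B3LYP-D3(BJ)/def2-SVP in the gas phase is 79.5 kcal/mol above the complex of the two partners, with C3-C2 at 1.60 Å (bond order 0.87), N1-N9 at 1.91 Å (0.53), N1-C3 at 1.63 Å (0.71).

And the barrier itself? The calculation gives a barrier of 79.5 kcal/mol in electronic energy above the complex of the two partners at B3LYP-D3(BJ)/def2-SVP in the gas phase. Beside it goes a barrier of 82.9 kcal/mol in electronic energy above the complex of the two partners at ωB97M-V/def2-TZVP//B3LYP-D3(BJ)/def2-SVP in the gas phase.

Then the sequence: do the bonds move as one, or does one of them go its own way? The path runs in one stage. Along the path C3-C2 changes before N1-N9, and along the path N1-C3 lags behind C3-C2.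

How do the bonds compare at the saddle point? At the transition state, C3-C2 is further along than N1-N9, and at the transition state, C3-C2 is further along than N1-C3.

Past the saddle point, the same three bonds are the ones to look at: C3-C2, N1-N9 and N1-C3. At 98% of the stretch of the path in which the bonds change the electronic energy at B3LYP-D3(BJ)/def2-SVP in the gas phase is 46.4 kcal/mol above the complex of the two partners, with C3-C2 at 1.52 Å (bond order 0.99), N1-N9 at 1.48 Å (0.92), N1-C3 at 2.23 Å (0.09). The point at 98% of that stretch is not the path's end: its energy stands 22.5 kcal/mol above the minimum at the product end of the path. For this step the calculation has a 23.9 kcal/mol reaction energy in electronic energy between the minima at the two ends of the path at B3LYP-D3(BJ)/def2-SVP in the gas phase.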